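A: What did the forecaster have in front of it? Two drawings, `C[O:3][C:8](C)(C)[CH2:9][OH:7]` and `C[O:3][CH2:9][C:8](C)(C)[OH:7]`, the four bonds that change, and the method. It had no geometry of the saddle point and no energy of any kind.

B: Read the drawings for me.

A: In the reactant the methoxy oxygen O3 is bonded to C8, the carbon with two methyl groups, and the hydroxyl oxygen O7 is bonded to the methylene carbon C9. In the product the two oxygens have changed places. C8-O3 breaks and C9-O7 breaks. C9-O3 forms and C8-O7 forms. The four reacting atoms make a ring of four.

B: And the reasoning toward a barrier?

A: The forecaster pictured both oxygens bridging both carbons at once. It reasoned that each oxygen would have two stretched partial bonds in a four-membered ring with poor overlap. It thought that a neutral molecule in the gas phase would offer no charge to stabilise bridging oxygens. The cost was therefore expected to be very large.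

B: What about the look of the transition state?

A: The forecaster judged the exchange nearly balanced in energy. It reasoned that a balanced exchange in a symmetric four-centre arrangement should give a central transition state.

B: Did it commit to lengths?

A: For the two bonds of O3, yes. The forecaster expected them to be almost equal. It argued that C8 should have the somewhat longer bond to O3, since C8 is the more substituted carbon.

B: Then the geometry. What do the four distances look like?

A: The saddle point shows 2.03 Å for C8-O7 and 1.93 Å for C9-O3 and 2.07 Å for C8-O3 and 1.91 Å for C9-O7 at the transition state.

B: And the bonding behind those distances? Say what you mean by it before you quote anything.

A: Here by bond order is meant the Wiberg bond order in the IAO basis, by charge the IAO charge, at B3LYP-D3(BJ)/def2-SVP on the data set's geometries. For the breaking pair, the bond order of C8-O3 at the transition state, 0.29, is smaller than that of C9-O7, 0.43. For the forming pair, the bond order of C8-O7 at the transition state, 0.33, and that of C9-O3, 0.38, are about the same.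

B: How far has each bond of O3 changed?

A: On the breaking one: C8-O3 has made 71% of its change in bond order at the transition state. On the forming one: C9-O3 has made 38% of its change in bond order. Over the whole ring, the four forming and breaking bonds have made 50% of their change in bond order on average.

B: Where does the charge sit?

A: The calculation gives a charge of 0.29 e on C8 and a charge of -0.01 e on C9. On the oxygens it gives a charge of -0.55 e on O3 and a charge of -0.67 e on O7.

B: Now the energies. Under which convention?

A: For what comes next, the level is B3LYP-D3/TZVP in the gas phase and the energies are given in electronic energy, unless something else is named; a barrier is counted from the reactant as the data set optimised it on its own. The RGD1 data set gives the energies, at B3LYP-D3/TZVP; ours, on the set's geometries, are the bond orders and charges, at B3LYP-D3(BJ)/def2-SVP; the set assigned the saddle point to this reaction with a trained classifier, and it reports no path followed from it at a DFT level.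

B: How high is the climb?

A: The calculation gives a barrier of 74.2 kcal/mol in electronic energy at B3LYP-D3/TZVP in the gas phase (above the reactant as the data set optimised it on its own).

B: And the balance between the two sides?

A: The calculation gives a reaction energy in electronic energy at B3LYP-D3/TZVP in the gas phase (between the molecules of the two sides, each as the data set optimised it on its own) that comes to -3.0 kcal/mol.

B: The way back?

A: For the back reaction the calculation gives a reverse barrier in electronic energy at B3LYP-D3/TZVP in the gas phase (above the product as the data set optimised it on its own) that comes to 77.2 kcal/mol.

B: Item by item, then. The barrier?

A: On the barrier: the blind forecast of 65.0 kcal/mol for the barrier in electronic energy at B3LYP-D3/TZVP in the gas phase (above the reactant as the data set optimised it on its own) was 9.2 kcal/mol too low.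

B: The position of the transition state?

A: On that point: the blind forecast that the transition state would be central holds: this is a central transition state.

B: The forming bond of O3?

A: On its length: the blind forecast of 1.97 Å for C9-O3 at the transition state was 0.04 Å too long, which counts as a hit.

B: And the breaking one?

A: On its length: the forecast of 2.03 Å for C8-O3 was 0.04 Å too short, which counts as a hit.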